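`C/[CH:9]=[CH:8]/[CH2:2][B-:6](F)(F)[N+:1](C1OCCO1)=[CH2:7]>>C[C@H:9]([CH2:7][N:1](C1OCCO1)[B:6](F)F)[CH:8]=[CH2:2]`

`CC(C)[N+:1](=[CH2:7])[B-:6](F)(F)[CH2:2]/[CH:8]=[CH:9]/C>>CC(C)[N:1]([CH2:7][C@H:9](C)[CH:8]=[CH2:2])[B:6](F)F`

Read from left to right, both reactions drawn here are of one class: each is a transfer of the allyl group from boron to the imine carbon within the adduct of an allylborane with an imine, over a ring of six, giving an aminoborane.

What stays the same in the 1,3-dioxolan-2-yl member and the isopropyl member is the working core. Boron B6 carries two fluorines and a methylene, C2, and it is tied to the imine nitrogen N1, with a formal minus charge on B6 and a formal plus charge on N1. N1 is double-bonded to a second methylene, C7. From C2 the chain runs on to the alkene carbons C8 and C9, and C9 carries a methyl group. The six atoms B6, C2, C8, C9, C7 and N1 make up the ring. In both reactions C9-C7 forms and C2-B6 breaks. In the same step C8-C2 rises to a double bond, C9-C8 drops to a single bond and N1-C7 drops to a single bond.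

The one change is the group on N1. In the 1,3-dioxolan-2-yl member, N1 bears the carbon between the two oxygens of a five-membered ring. In the isopropyl member, N1 bears the central carbon of an isopropyl group. In each, the group sits directly on one of the six atoms, and N1 stands next to C7, which takes the new bond, and next to B6, which loses the old one.

Each product is a neutral aminoborane: N1 holds its group, C7 and B6 with its two fluorines, and C9 carries a hydrogen, a methyl group, C7 and a vinyl end made of C8 and C2.

A barrier means, for both members, the height above the reactant at its lowest located minimum; both kinds of energy rest on the geometries computed at B3LYP-D3(BJ)/def2-SVP, and the harmonic frequencies are computed there too; a gap is called only where it is larger than 1.0 kcal/mol; the numbers compared are barriers at B3LYP-D3(BJ)/def2-SVP in the gas phase; a zero-point-corrected energy holds the electronic energy and the zero-point energy of the harmonic vibrations. The members are compared by their boat transition states, and the chair ones are left out.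

In electronic energy the calculation gives 10.1 kcal/mol for the 1,3-dioxolan-2-yl member and 14.1 kcal/mol for the isopropyl member; the 1,3-dioxolan-2-yl member's is the lower by 4.0 kcal/mol.

The 1,3-dioxolan-2-yl member's barrier stands at 10.3 kcal/mol and the isopropyl member's at 14.3 kcal/mol in the zero-point-corrected energy; the gap is 4.0 kcal/mol, and the lower barrier is the 1,3-dioxolan-2-yl member's.

The barriers move by +0.2 kcal/mol for the 1,3-dioxolan-2-yl member and by +0.2 kcal/mol for the isopropyl member between electronic energy and the zero-point-corrected energy; the gap, the isopropyl member's barrier less the 1,3-dioxolan-2-yl member's, stays at +4.0 kcal/mol: unchanged to the tenth.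

With 101 pairs of 97 reactions of this class counted, the sizes of the moves have these medians: 0.3 kcal/mol for a barrier, 0.1 kcal/mol for a gap; for eight of ten gaps the move is 0.2 kcal/mol or less; 71 of the pairs have a gap that is called in electronic energy: in the zero-point-corrected energy the order is kept in 69 of these, turned round in none and too close to call in 2; this pair is among those counted.

For a further pair of this class, the gap in electronic energy stands for the gap in the zero-point-corrected energy, give or take 0.2 kcal/mol in eight cases of ten; against a gap's 0.1 kcal/mol, a barrier's own median move is 0.3 kcal/mol: twice as much or more; what is counted is what the change of the kind of energy does to a pair's gap, not the error of the harmonic treatment.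

This pair's gap moves by 0.0 kcal/mol, within the allowance of 0.2 kcal/mol; the 1,3-dioxolan-2-yl member has the lower barrier in electronic energy and in the zero-point-corrected energy alike: the order holds.

How often such an estimate holds was counted on some computed cases of the class; for further cases it may hold less often.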